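When the phenyl group on boron in the rearrangement below gives way to a 4-pyridyl group, what happens to the barrier and to the transition state of the step?

The phenyl member runs as `C[N:4]([Cl:7])[B-:5]1([c:2]2ccccc2)OCCO1>>C[N:4]([B:5]1OCCO1)[c:2]1ccccc1.[Cl-:7]`. C2, the ring carbon bound to B5, moves onto N4: C2-N4 forms, C2-B5 breaks and N4-Cl7 breaks, all in the same step, and chloride leaves. B5 starts with four bonds and a formal negative charge, and it ends neutral with three bonds. The five-membered ring closed by the two oxygens stays intact, and so does the methyl group on nitrogen.

The 4-pyridyl member starts from `C[N:4]([Cl:7])[B-:5]1([c:2]2ccncc2)OCCO1`. The one change is a ring nitrogen in the position opposite C2, where the phenyl member has a ring carbon. That nitrogen gains and loses no bond and stands next to no atom that does. It belongs to the very ring whose carbon C2 changes partners.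

This leaves open questions. How high is the barrier in each member? What charge does C2 carry at the transition state? How far has each of the bonds come there, and where does the step end?

The barrier comes at the start of the answer. Unless the sentence names something else, read every energy as electronic energy at ωB97M-V/def2-TZVP on geometries from B3LYP-D3(BJ)/ma-def2-SVP (with p functions on hydrogen) in a conductor-like polarizable continuum model of tetrahydrofuran and every barrier as measured from the minimum at the reactant end of the path; the geometries were optimised in that medium too. In the calculation, from the phenyl member to the 4-pyridyl member the barrier in electronic energy above the minimum at the reactant end of the path at ωB97M-V/def2-TZVP//B3LYP-D3(BJ)/ma-def2-SVP (with p functions on hydrogen) in a conductor-like polarizable continuum model of tetrahydrofuran goes up by 2.4 kcal/mol, from 20.7 kcal/mol to 23.1 kcal/mol.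

Now the two transition states. By bond order is meant the Wiberg bond order in the IAO basis, by charge the IAO charge, at B3LYP-D3(BJ)/ma-def2-SVP (with p functions on hydrogen). C2 is the reacting atom in the altered ring, and its charge is the next thing to look at. The charge on C2 at the transition state of the 4-pyridyl member, -0.02 e, is more positive than that at the transition state of the phenyl member, -0.06 e.

Then the bonds, with C2-B5 and C2-N4 at the migrating carbon and then N4-Cl7 at the nitrogen. Where on the path does the saddle point lie? The transition state is early in both members. Which bond has come furthest in each member? Within the phenyl member, at the transition state of the phenyl member, C2-B5 is less advanced than N4-Cl7, and at the transition state of the phenyl member, C2-N4 is less advanced than N4-Cl7. Within the 4-pyridyl member, at the transition state of the 4-pyridyl member, C2-B5 is less advanced than N4-Cl7, and at the transition state of the 4-pyridyl member, N4-Cl7 is further along than C2-N4. Across the pair, the two members are about the same in the share of its change in bond order that C2-N4 has made, the share of its change in bond order that C2-B5 has made, the share of its change in bond order that N4-Cl7 has made, the charge on B5, the charge on N4 and the charge on Cl7, all at the transition state.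

The phenyl member ends in `CN(B1OCCO1)c1ccccc1` and chloride, the 4-pyridyl member in `CN(B1OCCO1)c1ccncc1` and chloride. For the energy of the whole step, the reaction energy in electronic energy between the minima at the two ends of the path at ωB97M-V/def2-TZVP//B3LYP-D3(BJ)/ma-def2-SVP (with p functions on hydrogen) in a conductor-like polarizable continuum model of tetrahydrofuran for the phenyl member, -66.0 kcal/mol, and that for the 4-pyridyl member, -66.8 kcal/mol, are about the same.

A last look goes to the barrier of each member. The phenyl member has a 10.6 kcal/mol barrier in electronic energy above the minimum at the reactant end of the path at B3LYP-D3(BJ)/ma-def2-SVP (with p functions on hydrogen) in a conductor-like polarizable continuum model of tetrahydrofuran for the phenyl member. The 4-pyridyl member has a 12.8 kcal/mol barrier in electronic energy above the minimum at the reactant end of the path at B3LYP-D3(BJ)/ma-def2-SVP (with p functions on hydrogen) in a conductor-like polarizable continuum model of tetrahydrofuran for the 4-pyridyl member.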